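The forecaster had the two drawn structures, the bonds that change, and the method to be used. It had no energy, no optimised geometry and no bond order. The reactant is `CC(=O)CN/C=C\O` and the product is `CC(=O)[C@H](O)[C@H]1CN1`; with the reacting atoms labelled, the step is `C[C:8](=O)[CH2:4]N/[CH:7]=[CH:3]\O>>C[C:8](=O)[C@H:3](O)[C@@H:7]1N[CH2:4]1`.

What do the drawings alone say? In the reactant the carbonyl carbon C8 of the acetyl group is bonded to the methylene carbon C4. That methylene carbon is bonded to the nitrogen, and the nitrogen is bonded to C7. C7 is joined by a double bond to C3, and C3 bears the hydroxyl group. In the product the acetyl group stands on C3, and C4, C7 and the nitrogen make up a three-membered ring. The bond C4-C8 breaks, the bond C8-C3 forms, and the bond C4-C7 forms. The bond C3-C7 drops to a single bond. The four labelled carbons are the atoms that have to meet.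

How high should the climb be? The forecaster pictured the acetyl group swinging over the double bond while the methylene carbon bends back toward the neighbouring carbon. It reasoned that such an array would offer poor orbital overlap. The forecaster argued that the nitrogen would push electron density toward C3 and so help C3 to take up the carbonyl carbon. It reasoned that the hydroxyl group would push density toward C7, so that C7 would be a poor partner for a methylene carbon turning carbanion-like. The forecaster thought that the carbonyl oxygen could take up some negative charge, but it expected such a separation of charge to find poor support without a surrounding medium. A high barrier was therefore expected.

Where should the saddle point lie, and what should it look like? The forecaster reasoned that the breaking and forming bonds are all carbon-carbon bonds of one type, and that the product would not be strongly stabilised. It expected a transition state about midway between the two ends. The breaking bond was expected to be stretched, and the forming bond from the carbonyl carbon to C3 was expected to be somewhat longer still.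

Now the calculation, beginning with the geometry. At the saddle point the reacting atoms form a ring of four atoms, and the path runs in one stage.

How long is the breaking bond? It starts from a C4-C8 distance of 1.54 Å at the reactant end of the path, and the optimised saddle point has a C4-C8 distance of 2.06 Å at the transition state. The forecast of 2.10 Å for C4-C8 is 0.04 Å longer than the calculated value and counts as a hit.

What of the bond that carries the acetyl group to its new place? The computed structure shows a C8-C3 distance of 1.86 Å, on the way to a C8-C3 distance of 1.54 Å at the product end of the path. For this bond, the blind forecast of 2.20 Å for C8-C3 at the transition state is 0.34 Å longer than the calculated value.

The ring-closing bond had no length attached to it beforehand. In the calculation, C4-C7 at the transition state, 1.87 Å, and C8-C3, 1.86 Å, are about the same.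

How much of each change is done at that point? One convention is needed here: the charges are IAO charges and the bond orders are of Wiberg's kind, in the IAO basis, at B3LYP-D3(BJ)/def2-SVP. For the three bonds in turn, C4-C8 has made 53% of its change in bond order at the transition state, C8-C3 has made 55% of its change in bond order, and C4-C7 has made 32% of its change in bond order. Over all of them, the three forming and breaking bonds have made 47% of their change in bond order on average. As to the place of the saddle point on the path, the blind forecast that the transition state would be central holds: this is a central transition state.

What does the step cost? For the energies, the level is ωB97M-V/def2-TZVP//B3LYP-D3(BJ)/def2-SVP in the gas phase and the energies are given in electronic energy, unless something else is named; a barrier is counted from the minimum at the reactant end of the path. Between its two ends the step has a 7.7 kcal/mol reaction energy in electronic energy between the minima at the two ends of the path at ωB97M-V/def2-TZVP//B3LYP-D3(BJ)/def2-SVP in the gas phase. The climb to the four-membered array comes out as an 82.5 kcal/mol barrier in electronic energy above the minimum at the reactant end of the path at ωB97M-V/def2-TZVP//B3LYP-D3(BJ)/def2-SVP in the gas phase. The blind forecast of 57.0 kcal/mol for the barrier in electronic energy above the minimum at the reactant end of the path at ωB97M-V/def2-TZVP//B3LYP-D3(BJ)/def2-SVP in the gas phase lies 25.5 kcal/mol under the calculated value.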